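The forecaster thought first that one transition state should carry this whole change. The change as drawn is `c1ccc([N+:9](=[CH2:2])[O-:1])cc1.COC(=O)[CH:7]=[CH2:4]>>COC(=O)[C@@H:7]1[CH2:2][N:9](c2ccccc2)[O:1][CH2:4]1`. The step drawn here, read from left to right, is a 1,3-dipolar cycloaddition of a nitrone to an alkene. Partner A is `[CH2:2]=[N+:9]([O-:1])c1ccccc1`, which bears O1, C2 and N9, and partner B is `[CH2:4]=[CH:7]C(=O)OC`, which bears C4 and C7.

In partner A, C2 is a methylene end tied to N9 by a double bond. N9 carries the phenyl group and a positive formal charge, and O1 sits on N9 with a negative formal charge. In partner B, the double bond joins C7, which carries the ester group, to C4, a methylene end. Two bonds form, C2-C7 and O1-C4. The double bond C2-N9 drops to a single bond, and the double bond C7-C4 drops to a single bond as well. What comes out is a five-membered ring of C7, C2, N9, O1 and C4, with the ester group on C7 and the phenyl group on N9.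

From there a chemist with only this drawing would ask how evenly the two new bonds should grow. The forecaster reasoned that O1 would be the more reactive end of the dipole. It expected C4 to carry the largest share of the vacant orbital on the alkene. The forecaster concluded that the carbon-oxygen bond should be the more advanced of the two. So the forecaster expected a carbon-carbon distance clearly longer than the carbon-oxygen one. The ester group should lower the vacant orbital of the alkene and help the pairing with the dipole. The phenyl group on N9 should draw some charge from the dipole and slow it slightly. The forecaster argued that the carbon-carbon bond would cost extra because it would have to form at the ester-bearing end. From these points the forecaster inferred one figure for the climb from the weakly bound complex of the two partners. Over the whole path it expected a central transition state.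

Now for what the calculation gives. Unless something else is named, an energy here is an electronic energy at ωB97X-D/def2-TZVP on geometries from B3LYP-D3(BJ)/def2-SVP in the gas phase and a barrier is counted from the complex of the two partners. The climb comes out as a barrier of 12.3 kcal/mol at ωB97X-D/def2-TZVP//B3LYP-D3(BJ)/def2-SVP in the gas phase, in electronic energy, above the complex of the two partners. The blind forecast of 16.5 kcal/mol for the barrier in electronic energy above the complex of the two partners at ωB97X-D/def2-TZVP//B3LYP-D3(BJ)/def2-SVP in the gas phase turned out 4.2 kcal/mol too high.

What do the two molecules pay for the change of shape? The bill opens with 10.6 kcal/mol of electronic energy to distort partner A into its transition-state shape at B3LYP-D3(BJ)/def2-SVP in the gas phase. Next comes 7.4 kcal/mol of electronic energy to distort partner B into its transition-state shape at B3LYP-D3(BJ)/def2-SVP in the gas phase. Set against these stands an electronic interaction energy of -20.0 kcal/mol between the two distorted partners at the transition state at B3LYP-D3(BJ)/def2-SVP in the gas phase. Beyond the saddle point the path runs on to the finished ring, with a -28.6 kcal/mol reaction energy at ωB97X-D/def2-TZVP//B3LYP-D3(BJ)/def2-SVP in the gas phase, in electronic energy, between the minima at the two ends of the path.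

Now the saddle point itself. The calculated path runs through the endo transition state, with the reacting atoms in a ring of five atoms. Take the carbon-carbon contact: the optimised structure has a C2-C7 distance of 2.24 Å at the transition state. The forecast of 2.32 Å for C2-C7 turned out 0.08 Å too long, which counts as a hit. For scale, the finished ring has a C2-C7 distance of 1.55 Å at the product end of the path. The carbon-oxygen contact gets the same look, at an O1-C4 distance of 2.04 Å at the transition state. The forecast of 2.02 Å for O1-C4 turned out 0.02 Å too short, which counts as a hit. For this bond the finished ring has an O1-C4 distance of 1.45 Å at the product end of the path.

By bond order is meant the Wiberg bond order in the IAO basis, by charge the IAO charge, at B3LYP-D3(BJ)/def2-SVP. With that measure, how far have the bonds come at the saddle point? The new ones show C2-C7 with a bond order of 0.33 at the transition state and O1-C4 with a bond order of 0.39. The old framework of the partners has C2-N9 with a bond order of 1.38, C7-C4 with a bond order of 1.47 and N9-O1 with a bond order of 1.19. The forming pair comes with a synchronicity of 0.91 at the transition state. C2-C7 has made 33% of its change in bond order at the transition state, and O1-C4 has made 39% of its change in bond order. On average the two forming bonds stand at 36% of their change in bond order. The blind forecast that the transition state would be central does not hold: the saddle point is early.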